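`CC[C@@:7]1(c2ccncc2)[CH2:6][C:9](=O)[O:4]1`

What must happen to the bonds C6-C9, C7-O4, C6-C7 and O4-C9 in the step `CC[C@@:7]1(c2ccncc2)[CH2:6][C:9](=O)[O:4]1>>CC[C:7](c1ccncc1)=[CH2:6].O=[C:9]=[O:4]`, and how high is its barrier? The step drawn here, read from left to right, is a loss of carbon dioxide from a beta-lactone ([2+2] cycloreversion to an alkene). Two bonds have to break, C6-C9 and C7-O4, and both of them lie in the ring of the reactant. The other two bonds named in the question join atoms that are already neighbours in that ring. The reactant `CC[C@@:7]1(c2ccncc2)[CH2:6][C:9](=O)[O:4]1` is a neutral molecule with a ring of four atoms: C7, C6, C9 and O4 in that sequence, with O4 bonded back to C7. C9 is the carbonyl carbon of the cyclic ester. It bears an oxygen outside the ring by a double bond and has single bonds to O4 and C6. C6 is a methylene group between C7 and C9, with two hydrogens. O4 is the ring oxygen, with single bonds to C9 and C7. C7 is the stereocentre of the molecule and carries no hydrogen. Besides its ring neighbours C6 and O4, it bears an ethyl group and a pyridine ring, attached through the ring carbon para to the nitrogen. No bond to hydrogen changes, and the ethyl group and the pyridine ring keep all their own bonds. The four-membered ring is gone in the products, and two neutral molecules stand in its place. C6-C7 rises to a double bond in the alkene `[CH2:6]=[C:7](CC)c1ccncc1`, where C6 is a terminal methylene and C7, with its ethyl group and pyridine ring, is no longer a stereocentre. O4-C9 rises to a double bond in `O=[C:9]=[O:4]`, where C9 bears its two oxygens and nothing else. Barriers from the reactant at its lowest located minimum, in electronic energy, in the gas phase, on geometries optimised at B3LYP-D3(BJ)/def2-SVP. At B3LYP-D3(BJ)/def2-SVP this step's barrier is 34.5 kcal/mol, at ωB97M-V/def2-TZVP 40.1 kcal/mol: a move by +5.6 kcal/mol. The class's own record, 166 steps computed alike: a median move of +6.4 kcal/mol, eight of ten from +4.3 kcal/mol to +8.0 kcal/mol: this step lies inside that span. The barrier at B3LYP-D3(BJ)/def2-SVP with the class's median added came within 2.1 kcal/mol of the barrier at ωB97M-V/def2-TZVP in eight of ten or more of these steps: allow for as much on a next step of the class. For this step the sum is 40.9 kcal/mol and the barrier at ωB97M-V/def2-TZVP 40.1 kcal/mol: 0.8 kcal/mol apart, within the allowance.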